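Which bonds have to be made and broken in `[CH2:2]=[N+:9]=[N-:8].Fc1cc(F)cc([C:7]#[N:5])c1>>Fc1cc(F)cc([C:7]2=[N:5][N:8]=[N:9][CH2:2]2)c1`?

The step drawn here, read from left to right, is a 1,3-dipolar cycloaddition of a diazo compound to a nitrile.

C2-C7 and N8-N5 are the two bonds that have to be made. Each bond already present between the labelled atoms stays in place, so the list of bonds to break is empty. Let us take the molecules one at a time and see where these bonds lie.

The left-hand molecule is diazomethane, a chain of three heavy atoms: C2, N9 and N8. C2 is the methylene end and bears two hydrogens. It is doubly bonded to N9, which carries a formal positive charge and bears nothing else. N9 is doubly bonded in turn to N8, the other end of the chain, which carries a formal negative charge.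

The right-hand molecule is a benzene ring with a cyano group on one of its carbons. C7 is the cyano carbon: it is triple-bonded to N5, the terminal nitrogen, and its remaining bond goes to the benzene ring. Two fluorine atoms stand on that ring, both meta to the cyano group, and neither is among the labelled atoms.

Now pair the ends. C2 bonds to C7, and N8 bonds to N5. Along the way, C2-N9 drops to a single bond and C7-N5 drops to a double bond.

What is new on the right is a ring of five atoms, closed by those two new bonds and free of formal charges. In it, C2 is a methylene group with its two hydrogens, and C7 bears the difluorinated benzene ring.

Both barriers count from the separated molecules, at B3LYP-D3(BJ)/def2-SVP in the gas phase, with geometries and harmonic frequencies of that level; in this class two molecules meet at the saddle point. The energy that vibrations keep at absolute zero, the zero-point energy, differs between starting point and saddle point: that difference is added. A correction of +1.8 kcal/mol leads from 16.9 kcal/mol in electronic energy to 18.7 kcal/mol with zero-point energy. Over 47 counted reactions of the class: a median of +1.4 kcal/mol, +0.9 kcal/mol to +1.8 kcal/mol for four in five. Among these reactions a correction of +1.4 kcal/mol brought the electronic barrier to the one with zero-point energy, within a margin of 0.5 kcal/mol, in at least four cases in five. This reaction's own sum, 18.3 kcal/mol, misses the computed 18.7 kcal/mol by 0.4 kcal/mol: inside the margin.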